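A: Start with the drawing: `CC(=O)O/[CH:9]=[CH:4]/[CH2:1][O:7][C:5](N(C)C)=[S:8]>>CC(=O)O[C@H:9]([CH:4]=[CH2:1])[S:8][C:5](N(C)C)=[O:7]`. C9 carries the acetoxy group and is doubly bonded to C4. C1 is a methylene carbon joined to C4 and O7. C5 bears the dimethylamino group, O7 and a double bond to S8.

B: What must change to reach the right-hand side?

A: S8-C9 forms and O7-C1 breaks. C5-O7 rises to a double bond, and S8-C5 drops to a single bond. Along the carbon chain, C1-C4 rises to a double bond and C4-C9 drops to a single bond. In the product C9 bears the acetoxy group, S8 and the vinyl group.

B: How do you class the step?

A: The step drawn here, read from left to right, is a [3,3] rearrangement of an O-allylic thiono compound to the S-allylic thiolo compound, drawn as one step.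

B: Where does the saddle point come from?

A: The saddle point and the minima on both sides were optimised at B3LYP-D3(BJ)/def2-SVP. At the saddle point the reacting atoms form a ring of six atoms, in a chair.

B: Two questions are open, then. How high is the barrier at that level, and what number does each other level give as a single point on the structures from that optimisation?

A: For the energies, unless something else is named, barriers are counted from the reactant at its lowest located minimum and given in electronic energy, in the gas phase, at B3LYP-D3(BJ)/def2-SVP. The calculation gives a barrier of 25.5 kcal/mol above the reactant at its lowest located minimum, in electronic energy at B3LYP-D3(BJ)/def2-SVP in the gas phase. Beside it stands a reaction energy that comes to -7.1 kcal/mol between the reactant and the product, each at its lowest located minimum, in electronic energy at B3LYP-D3(BJ)/def2-SVP in the gas phase.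

B: Keep the basis set and change the method. What comes of PBE0-D3(BJ)/def2-SVP?

A: That single point yields a barrier of 28.8 kcal/mol above the reactant at its lowest located minimum, in electronic energy at PBE0-D3(BJ)/def2-SVP//B3LYP-D3(BJ)/def2-SVP in the gas phase. For the whole step there is a reaction energy that comes to -6.5 kcal/mol between the reactant and the product, each at its lowest located minimum, in electronic energy at PBE0-D3(BJ)/def2-SVP//B3LYP-D3(BJ)/def2-SVP in the gas phase. Set against B3LYP-D3(BJ)/def2-SVP, PBE0-D3(BJ)/def2-SVP//B3LYP-D3(BJ)/def2-SVP raises the barrier, counted from the reactant at its lowest located minimum, by 3.3 kcal/mol; both barriers are in electronic energy in the gas phase.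

B: And ωB97X-D/def2-SVP, on that same basis set?

A: Here the step has a barrier of 32.4 kcal/mol above the reactant at its lowest located minimum, in electronic energy at ωB97X-D/def2-SVP//B3LYP-D3(BJ)/def2-SVP in the gas phase. Its energy balance is a reaction energy that comes to -6.2 kcal/mol between the reactant and the product, each at its lowest located minimum, in electronic energy at ωB97X-D/def2-SVP//B3LYP-D3(BJ)/def2-SVP in the gas phase. Set against B3LYP-D3(BJ)/def2-SVP, ωB97X-D/def2-SVP//B3LYP-D3(BJ)/def2-SVP raises the barrier, counted from the reactant at its lowest located minimum, by 6.9 kcal/mol; both barriers are in electronic energy in the gas phase.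

B: Now one method with two basis sets. Take M06-2X/6-311+G(d,p).

A: This single point yields a barrier of 31.5 kcal/mol above the reactant at its lowest located minimum, in electronic energy at M06-2X/6-311+G(d,p)//B3LYP-D3(BJ)/def2-SVP in the gas phase. The balance is a reaction energy that comes to -7.6 kcal/mol between the reactant and the product, each at its lowest located minimum, in electronic energy at M06-2X/6-311+G(d,p)//B3LYP-D3(BJ)/def2-SVP in the gas phase. Set against B3LYP-D3(BJ)/def2-SVP, M06-2X/6-311+G(d,p)//B3LYP-D3(BJ)/def2-SVP raises the barrier, counted from the reactant at its lowest located minimum, by 6.0 kcal/mol; both barriers are in electronic energy in the gas phase.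

B: Then M06-2X/def2-TZVP?

A: There the step has a barrier of 32.3 kcal/mol above the reactant at its lowest located minimum, in electronic energy at M06-2X/def2-TZVP//B3LYP-D3(BJ)/def2-SVP in the gas phase. Its balance is a reaction energy that comes to -7.1 kcal/mol between the reactant and the product, each at its lowest located minimum, in electronic energy at M06-2X/def2-TZVP//B3LYP-D3(BJ)/def2-SVP in the gas phase. Set against B3LYP-D3(BJ)/def2-SVP, M06-2X/def2-TZVP//B3LYP-D3(BJ)/def2-SVP raises the barrier, counted from the reactant at its lowest located minimum, by 6.8 kcal/mol; both barriers are in electronic energy in the gas phase.

B: That leaves ωB97M-V/def2-TZVP.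

A: This one yields a barrier of 30.7 kcal/mol above the reactant at its lowest located minimum, in electronic energy at ωB97M-V/def2-TZVP//B3LYP-D3(BJ)/def2-SVP in the gas phase. For the whole step there is a reaction energy that comes to -9.3 kcal/mol between the reactant and the product, each at its lowest located minimum, in electronic energy at ωB97M-V/def2-TZVP//B3LYP-D3(BJ)/def2-SVP in the gas phase. Set against B3LYP-D3(BJ)/def2-SVP, ωB97M-V/def2-TZVP//B3LYP-D3(BJ)/def2-SVP raises the barrier, counted from the reactant at its lowest located minimum, by 5.2 kcal/mol; both barriers are in electronic energy in the gas phase.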